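I start with what is drawn. The first molecule is `C[C:5](N)=[N+:3]=[CH-:8]`. C5 carries a methyl group and an amino group, and it is double-bonded to N3. N3 bears the formal positive charge and sits between C5 and C8. C8 is a terminal carbon with one hydrogen and the formal negative charge. The second molecule is `C=[CH2:4]`, plain ethene, and I pick out one carbon, C4, with its hydrogen H4.

Now the product, `C=[CH:4][C:5](C)(N)[N:3]=[CH2:8]`. C4 is attached to C5 and keeps its vinyl double bond. The former H4 sits on C8. I commit to the bookkeeping. C5-C4 forms. C8-H4 forms. C4-H4 breaks. C5-N3 drops to a single bond. Both formal charges are gone in the product.

I count the reacting atoms at the saddle point: C5, N3, C8, H4, C4. They form a ring of five atoms there.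

The saddle point and the minima on both sides were optimised at B3LYP-D3(BJ)/def2-SVP. Every other level is a single point on those structures.

My questions are these. How high is the barrier at the level of the geometries? What do the two other levels give for the same climb? How large is each shift?

I need a convention before any energy: energies are given in electronic energy at B3LYP-D3(BJ)/def2-SVP in the gas phase, unless something else is named, and a barrier is counted from the separated molecules.

I begin with the geometry's own level, where the calculation gives a barrier in electronic energy above the separated molecules at B3LYP-D3(BJ)/def2-SVP in the gas phase that comes to 17.6 kcal/mol. Next level: the calculation gives a barrier in electronic energy above the separated molecules at M06-2X/def2-TZVP//B3LYP-D3(BJ)/def2-SVP in the gas phase that comes to 23.2 kcal/mol. Last level: the calculation gives a barrier in electronic energy above the separated molecules at ωB97M-V/def2-TZVP//B3LYP-D3(BJ)/def2-SVP in the gas phase that comes to 22.4 kcal/mol.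

Now the shifts, in the same order of levels. According to the calculation, going from B3LYP-D3(BJ)/def2-SVP to M06-2X/def2-TZVP//B3LYP-D3(BJ)/def2-SVP, in electronic energy in the gas phase, raises the barrier, counted from the separated molecules, by 5.6 kcal/mol. Likewise, by the calculation, going from B3LYP-D3(BJ)/def2-SVP to ωB97M-V/def2-TZVP//B3LYP-D3(BJ)/def2-SVP, in electronic energy in the gas phase, raises the barrier, counted from the separated molecules, by 4.8 kcal/mol.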